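Which bonds change in the step `C/C(CC#N)=[C:7]1/[CH2:6][C:8](=O)[O:3]1>>CC(CC#N)=[C:7]=[CH2:6].O=[C:8]=[O:3]`, and how high is its barrier? As drawn, from left to right, this step is a loss of carbon dioxide from a 4-alkylidene beta-lactone to an allene. C6-C8 and O3-C7 have to break, while C6-C7 and C8-O3 each rise to a double bond; no bond forms between atoms that are unbonded in the reactant. The reactant `C/C(CC#N)=[C:7]1/[CH2:6][C:8](=O)[O:3]1` holds a four-membered ring of C6, C7, O3 and C8. C6 is a methylene carbon joined to C7 and C8. C8 is the carbonyl carbon of the lactone and bears the ring oxygen O3 as well as its carbonyl oxygen. C7 bears O3 and, outside the ring, a double bond to a carbon that carries a methyl group and a cyanomethyl group. Two separate molecules stand on the right. In the allene `[CH2:6]=[C:7]=C(C)CC#N`, C7 bears two double bonds, and C6 is a terminal methylene carbon. In carbon dioxide `O=[C:8]=[O:3]`, C8 bears two double bonds, one of them to O3. Barriers from the reactant at its lowest located minimum, in electronic energy, in the gas phase, on geometries optimised at B3LYP-D3(BJ)/def2-SVP. From M06-2X/def2-TZVP to ωB97M-V/def2-TZVP this step's barrier goes from 54.2 kcal/mol to 52.9 kcal/mol: by -1.3 kcal/mol. The moves of 62 steps computed alike in its class have the median -1.1 kcal/mol; the middle eight tenths reach from -1.4 kcal/mol to -0.8 kcal/mol: this step lies inside that span. The ωB97M-V/def2-TZVP barrier of a next step computed alike is estimated from its M06-2X/def2-TZVP barrier by adding the class's median, and 0.3 kcal/mol is the allowance: no fewer than eight of ten counted steps lay within the allowance. Left as it stands, this step's 54.2 kcal/mol at M06-2X/def2-TZVP lies 1.3 kcal/mol from its barrier at ωB97M-V/def2-TZVP; the median puts the sum at 53.1 kcal/mol, a distance of 0.2 kcal/mol: within the allowance. The 62 steps counted include this step.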